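`C[C:4](C)([OH:5])[C@H:6]1O[C@@H:8]1C`

Note to self on this rearrangement. C6 sits in a three-membered ring with C8 and an oxygen. C8 carries one methyl group. C6 carries C4, and C4 carries two methyl groups and the hydroxyl oxygen O5. As drawn: `C[C:4](C)([OH:5])[C@H:6]1O[C@@H:8]1C>>C[C:4]1(C)[C@@H:8](C)O[C@@H:6]1[OH:5]`. On the right the three-membered ring is gone, and a four-membered ring of C4, C8, the ring oxygen and C6 stands in its place, with O5 now on C6. Reading the bonds off: C4-C8 forms and C6-O5 forms, C6-C8 breaks and C4-O5 breaks. At the transition state the reacting atoms form a ring of four atoms.

The forecaster reasoned that such a shift would have to build up charge separation. It expected C6-C8 to stretch and the lone pair of O5 to lean into C6. C4 should then lose its hydroxyl and swing over to C8 to close the new ring. So the forecaster expected C6-O5 to change before C4-C8. It pictured one transition state on a path in two stages. The forecaster judged the barrier from a carbon-carbon bond and a carbon-oxygen bond breaking with only weak neutral stabilisation. It expected the transition state to sit near the middle of the path.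

For the energies from here on, barriers are counted from the minimum at the reactant end of the path; unless something else is named they are given in electronic energy, in the gas phase, at B3LYP-D3(BJ)/def2-SVP. Also, by bond order is meant the Wiberg bond order in the IAO basis.

Where does the transition state lie? The transition state lies at 46% of the stretch of the path in which the bonds change. The four bonds around C4 and C6 are the ones to read there: 46% into the stretch of the path in which the bonds change, the electronic energy at B3LYP-D3(BJ)/def2-SVP in the gas phase stands at 92.4 kcal/mol above the minimum at the reactant end of the path; C4-C8 is 2.42 Å long (bond order 0.25), C6-O5 is 1.87 Å long (0.37), C6-C8 is 1.83 Å long (0.38), C4-O5 is 2.17 Å long (0.27). The climb to this saddle point comes out as a barrier in electronic energy above the minimum at the reactant end of the path at ωB97M-V/def2-TZVP//B3LYP-D3(BJ)/def2-SVP in the gas phase that comes to 97.9 kcal/mol. Next to it stands a barrier in electronic energy above the minimum at the reactant end of the path at B3LYP-D3(BJ)/def2-SVP in the gas phase that comes to 92.4 kcal/mol. The blind forecast of 52.0 kcal/mol for the barrier in electronic energy above the minimum at the reactant end of the path at B3LYP-D3(BJ)/def2-SVP in the gas phase was 40.4 kcal/mol too low.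

Now the position of the saddle point: the blind forecast that the transition state would be central holds: judged by how far the bond changes have come at the transition state, 49% on average (under 40% early, over 60% late), the transition state is central; the per cent of the stretch says where it lies on the way, which is another measure.

How do C4-O5, C4-C8 and C6-O5 line up along the path? Along the path C4-C8 lags behind C4-O5, and along the path C6-O5 lags behind C4-O5. So the forecast that O5 would lean into C6 first, and that C4 would then lose its hydroxyl, does not hold. For the pair C6-O5 and C4-C8, the blind forecast that C6-O5 would change before C4-C8 along the path has the numbers leaning in its favour: they put C6-O5 ahead, though not by enough on every measure for a firm call. The forecast that the path would run in two stages does not hold: the path has a single stage.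

C4-C8 and C6-O5 are the bonds to read at the next point: 100% into the stretch of the path in which the bonds change, the electronic energy at B3LYP-D3(BJ)/def2-SVP in the gas phase stands at 39.4 kcal/mol above the minimum at the reactant end of the path; C4-C8 is 2.08 Å long (bond order 0.81), C6-O5 is 1.39 Å long (0.99), C6-C8 is 2.12 Å long (0.03), C4-O5 is 2.40 Å long (0.04). At 100% of that stretch the path is not yet at its end: the energy there lies 48.4 kcal/mol above the minimum at the product end of the path. The calculation gives a reaction energy in electronic energy between the minima at the two ends of the path at B3LYP-D3(BJ)/def2-SVP in the gas phase that comes to -9.0 kcal/mol.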